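`CN(C)C(=O)[C:3]1=[C:9](C)[CH2:2][S@@:5](=O)[O:6][CH2:7]1`

The reactant's ring has six atoms: C3, C9, C2, S5, O6 and C7, in that order, with C7 joined back to C3. C3 and C9 share the ring's double bond. C3 carries the dimethylamide group and C9 a methyl group, while C2 and C7 are the two methylene carbons of the ring. S5 bears a second oxygen outside the ring, and O6 links S5 to C7. The reaction as drawn is `CN(C)C(=O)[C:3]1=[C:9](C)[CH2:2][S@@:5](=O)[O:6][CH2:7]1>>CN(C)C(=O)[C:3]([C:9](C)=[CH2:2])=[CH2:7].O=[S:5]=[O:6]`. As drawn, from left to right, this step is a retro-hetero-Diels-Alder loss of sulfur dioxide from a sultine to a diene.

Reading the two sides against each other gives the bond changes. C2-S5 breaks and C7-O6 breaks, so the ring opens at two places and sulfur dioxide leaves with S5 and O6. C2-C9 rises to a double bond, C3-C7 rises to a double bond, C9-C3 drops to a single bond, and O6-S5 rises to a double bond. The four carbons C2, C9, C3 and C7 form the chain of the diene, with the methyl group on C9 and the dimethylamide group on C3. All of this stands in the drawing. The open matters concern the path itself: where its transition state lies, how high it lies, and how the two breaking bonds share the change.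

Energies and bond orders enter at this point. What follows is electronic energy at B3LYP-D3(BJ)/def2-SVP in the gas phase, with each barrier counted from the minimum at the reactant end of the path, wherever nothing else is named. This step's numbers are for its exo transition state. The bond orders are of Wiberg's kind, in the IAO basis. Where on the path does the transition state lie? 42% of the stretch of the path in which the bonds change lies before the transition state. The bonds to look at there are C2-S5 and C7-O6. 42% of the way along the stretch of the path in which the bonds change, the electronic energy at B3LYP-D3(BJ)/def2-SVP in the gas phase lies 18.6 kcal/mol above the minimum at the reactant end of the path; C2-S5 measures 2.26 Å (bond order 0.44), C7-O6 measures 1.98 Å (0.39).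

How far have the two breaking bonds changed at that saddle point? At the transition state the two breaking bonds stand, on average, at 55% of their change in bond order; under 40% counts as early and over 60% as late, so it is central; the per cent of the stretch measures something else, the place on the way.

How high is the climb? The calculation puts it at an 18.6 kcal/mol barrier in electronic energy above the minimum at the reactant end of the path at B3LYP-D3(BJ)/def2-SVP in the gas phase. A second calculation gives a 24.2 kcal/mol barrier in electronic energy above the minimum at the reactant end of the path at ωB97M-V/def2-TZVP//B3LYP-D3(BJ)/def2-SVP in the gas phase.

Do C7-O6 and C2-S5 change together, or one after the other? Along the path C7-O6 and C2-S5 change together. C7-O6 reaches half of its change at 38% of the stretch of the path in which the bonds change, and C2-S5 reaches half of its change at 41% of that stretch. Along the path the bonds change in one stage.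

Then look again at C2-S5 and C7-O6. 96% of the way along the stretch of the path in which the bonds change, the electronic energy at B3LYP-D3(BJ)/def2-SVP in the gas phase lies 10.2 kcal/mol above the minimum at the reactant end of the path; C2-S5 measures 2.67 Å (bond order 0.13), C7-O6 measures 2.59 Å (0.05). From the point at 96% of that stretch the energy has 4.7 kcal/mol yet to fall to the minimum at the product end of the path. For the whole step the calculation finds a reaction energy of 5.5 kcal/mol in electronic energy between the minima at the two ends of the path at B3LYP-D3(BJ)/def2-SVP in the gas phase.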